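`CO[C:1]1=[N:8][C@H:9](C2CCC2)[CH2:3]1`

C3-C9 is the one bond to be broken in `CO[C:1]1=[N:8][C@H:9](C2CCC2)[CH2:3]1>>CO[C:1](/[N:8]=[CH:9]/C1CCC1)=[CH2:3]`, and no bond has to be made between atoms that were unconnected. As drawn, from left to right, this step is a four-electron ring opening of a 1-azetine.

The reactant is built on a four-membered ring that runs C1, N8, C9, C3 and closes through the bond between C3 and C1. Three of its ring atoms are carbon and one is nitrogen. C1 is joined to N8 by the one double bond of the ring, and it carries a methoxy group through oxygen, so it bears no hydrogen. N8 has no substituent and no hydrogen; its bonds all lie in the ring. C9 is a stereocentre: beside its two ring neighbours, N8 and C3, it carries one hydrogen and a cyclobutyl group. C3 is a methylene carbon with two hydrogens, and it joins C9 to C1. The cyclobutyl group is another four-membered ring, all of carbon, attached to C9 by a single bond. None of its bonds is among those that change, and the methoxy group also stays as drawn. No atom bears a formal charge on either side of the arrow.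

C3-C9 breaks; this single bond joins the methylene carbon to the carbon that bears the cyclobutyl group. C1-N8 drops to a single bond. C3-C1 rises to a double bond, and N8-C9 rises to a double bond. No hydrogen moves.

What is new in the product `[CH2:3]=[C:1](/[N:8]=[CH:9]/C1CCC1)OC` is an open chain of the reacting atoms with two double bonds, a terminal methylene at C3 and a carbon-nitrogen double bond at C9, drawn with E geometry.

In this class one molecule passes through the saddle point; level, geometries and harmonic frequencies: B3LYP-D3(BJ)/def2-SVP; an ideal gas, 298.15 K, 1 atm; barriers count from the reactant at its lowest located minimum. Added here are the changes in zero-point energy and thermal enthalpy and the entropy term, which is minus the temperature times the change in entropy. The barrier goes from 35.4 kcal/mol in electronic energy to 32.7 kcal/mol in free energy: by -2.7 kcal/mol. The entropy term alone comes to -0.8 kcal/mol: a single molecule keeps its translation and nearly all its rotation on the way to the saddle point. 329 reactions of the class are counted: their median correction is -1.6 kcal/mol, and four of five run from -2.4 kcal/mol to -1.1 kcal/mol; here it lies under that range. Taking 1.6 kcal/mol off the electronic barrier of each of these reactions gave the one in free energy to within 0.8 kcal/mol in at least four cases in five: the margin to keep. For this reaction the median correction gives 33.8 kcal/mol, the computed barrier 32.7 kcal/mol: a gap of 1.1 kcal/mol, outside the margin.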